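`CC(=O)c1ccc([C:9]2=[C:2](C)[CH2:8][C:1](=[O:7])[CH2:4]2)cc1`

Let us put the groups on the board first: a para-acetylphenyl group on C9, a methyl group on C2, a carbonyl group at C1 with its oxygen O7, and a methylene carbon on each side of that carbonyl, C4 and C8. Here is the whole step as drawn: `CC(=O)c1ccc([C:9]2=[C:2](C)[CH2:8][C:1](=[O:7])[CH2:4]2)cc1>>CC(=O)c1ccc([C:9]([C:2](C)=[CH2:8])=[CH2:4])cc1.[C-:1]#[O+:7]`. The ring on the left has five atoms. Going round it we pass C1, C4, C9, C2 and C8 and come back to C1, and the only ring double bond we meet is C2-C9. The acetyl group at the far end of the benzene ring carries no label of ours, so no bond in it is on our list.

The step drawn here, read from left to right, is a cheletropic loss of carbon monoxide from a cyclic ketone to a diene.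

Now we read the changes atom by atom. Two bonds break, C8-C1 and C4-C1, and C1 leaves with O7 as carbon monoxide. C1-O7 rises to a triple bond. C8-C2 rises to a double bond. C9-C4 rises to a double bond. C2-C9 drops to a single bond. So the four remaining carbons, C8, C2, C9 and C4, form the diene, with the methyl group still on C2 and the aryl group still on C9.

Before we look at any calculation, let us hear what a forecaster made of these structures alone. The forecaster reasoned that a thermally allowed fragmentation with six electrons in play would pass through a single concerted transition state. The path would then run in one stage. The forecaster argued that the two carbon-carbon bonds to a carbonyl carbon would be strong and that the diene would gain only a modest stabilization from conjugation. It expected a hard step for that reason, and it reasoned its way to a figure for the barrier. The forecaster judged that the transition state would be central. The forecaster reasoned that the two sides of the ring would differ. It mistakenly held that density developing at C4 should spread onto C9 and into the aryl ring, but C9 is the middle carbon of that allyl unit, and such density spreads to C2 instead. It also wrongly supposed that loosening C8-C1 would have help only from the methyl group on C2, when it is density at C8 that can spread onto C9 and into the aryl ring. On those premises, C4-C1 should stretch ahead of C8-C1.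

With that on the board we turn to the calculation and walk the path from the reactant end. Barriers are counted from the minimum at the reactant end of the path; unless something else is named they are given in electronic energy, in the gas phase, at B3LYP-D3(BJ)/def2-SVP. By bond order is meant the Wiberg bond order in the IAO basis.

What we watch all the way is the pair of bonds to C1, the two that must break. Our first stop lies on the climb, and we read the energy and those two bonds there.

23% into the stretch of the path in which the bonds change, the electronic energy at B3LYP-D3(BJ)/def2-SVP in the gas phase stands at 37.7 kcal/mol above the minimum at the reactant end of the path; C8-C1 is 1.86 Å long (bond order 0.75), C4-C1 is 1.73 Å long (0.82).

Now we walk on to the top of the profile and read the same quantities.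

52% into that stretch the energy stands at 56.0 kcal/mol; C8-C1 is 2.17 Å long (bond order 0.38), C4-C1 is 2.07 Å long (0.43). At 52% of that stretch the path is not yet at its end: the energy there lies 25.5 kcal/mol above the minimum at the product end of the path. For the whole step the calculation finds a 30.5 kcal/mol reaction energy in electronic energy between the minima at the two ends of the path at B3LYP-D3(BJ)/def2-SVP in the gas phase.

How high is the saddle point at the top of the profile? The calculation assigns this saddle point a barrier in electronic energy above the minimum at the reactant end of the path at B3LYP-D3(BJ)/def2-SVP in the gas phase that comes to 56.0 kcal/mol. Beside it we write a barrier in electronic energy above the minimum at the reactant end of the path at ωB97M-V/def2-TZVP//B3LYP-D3(BJ)/def2-SVP in the gas phase that comes to 57.6 kcal/mol. On the height of the climb, the blind forecast of 47.0 kcal/mol for the barrier in electronic energy above the minimum at the reactant end of the path at B3LYP-D3(BJ)/def2-SVP in the gas phase lies 9.0 kcal/mol under the calculated value.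

Where on the path does the transition state lie? The transition state lies at 52% of the stretch of the path in which the bonds change. Regarding its position, the blind forecast that the transition state would be central holds: judged by how far the bond changes have come, the transition state is central.

Now the pair of bonds to C1: do they change together or one after the other? C8-C1 is half changed at 45% of the stretch of the path in which the bonds change, and C4-C1 is half changed at 49% of that stretch. The blind forecast that C4-C1 would change before C8-C1 along the path has the numbers leaning against it: they put C8-C1 ahead, here and in the lengths and bond orders at both stops, though not by enough on every measure for a firm call.

One more line for the board concerns the shape of the whole profile: the forecast that the path would run in one stage holds: the path has a single stage. With the geometries unchanged, a better level, ωB97M-V/def2-TZVP, gives this step a reaction energy of +25.4 kcal/mol.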